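A tert-butyl group is the one substituent on the ring in `CC(C)(C)[C:5]1=[CH:7][CH2:9]C[CH2:1]1>>CC(C)(C)[C:5]1=[CH:1]C[CH:9]=[CH:7]1.[H][H]`, and it stands on C5, directly bonded to the reacting atom C1. The step drawn here, read from left to right, is a loss of dihydrogen from a five-membered ring (a 1,4-elimination across the ring).

The reactant, `CC(C)(C)[C:5]1=[CH:7][CH2:9]C[CH2:1]1`, is a cyclopentene with five ring carbons and one ring double bond, which lies between C5 and C7. C5 carries the tert-butyl group and bears no hydrogen, while C7 bears one hydrogen. Going round the ring, C7 is bonded to C9, and C5 is bonded to C1. C1 and C9 are methylene carbons with two hydrogens each, and one unlabelled methylene carbon links them and closes the ring. The two ends of the change are different as drawn: C1 has the substituted carbon C5 as its neighbour, and C9 has C7, which bears a hydrogen. H1 is the hydrogen that leaves C1, and H9 is the one that leaves C9. The other hydrogen on each of these carbons stays in place.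

C1-H1 breaks, H9-C9 breaks, and H9-H1 forms as a new bond, giving dihydrogen, `[H][H]`. In the ring, C5-C1 rises to a double bond, C9-C7 rises to a double bond, and C7-C5 drops to a single bond. The ring product, `CC(C)(C)[C:5]1=[CH:1]C[CH:9]=[CH:7]1`, is a cyclopentadiene in which C1 and C9 each now bear one hydrogen, and the unlabelled methylene is the one saturated ring carbon.

Electronic energies in the gas phase, barriers from the reactant at its lowest located minimum; both levels on geometries from B3LYP-D3(BJ)/def2-SVP.

This step's barrier reads 61.0 kcal/mol at B3LYP-D3(BJ)/def2-SVP and 61.2 kcal/mol at B3LYP-D3(BJ)/def2-TZVP, a move by +0.2 kcal/mol.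

The class's own record, 149 steps computed alike: a median move of +0.9 kcal/mol, eight of ten from +0.3 kcal/mol to +1.7 kcal/mol: this step lies under the lower end of that span.

What to allow for on a next step of this class computed alike: 0.8 kcal/mol around the barrier at B3LYP-D3(BJ)/def2-SVP with the class's median added, as in eight of ten or more of these steps.

On this step itself 61.0 kcal/mol with the median added gives 61.9 kcal/mol, 0.7 kcal/mol from the 61.2 kcal/mol at B3LYP-D3(BJ)/def2-TZVP: within that allowance.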